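The forecaster thought at once of a four-membered ring that would come apart into two unsaturated fragments. The reactant is `NC1(O)COC1`, with labels `N[C:5]1(O)[CH2:9][O:4][CH2:6]1`. Its ring holds C5, C9, O4 and C6, and C5 bears the amino group and the hydroxy group. The products are `C=C(N)O` and `C=O`.

Which bonds change? C5-C6 breaks and C9-O4 breaks. C5-C9 rises to a double bond, and C6-O4 rises to a double bond. No new bond appears between the two drawn sides, and the four reacting atoms make up the ring of the transition state.

How did the forecaster picture the two breaking bonds at the saddle point? The forecaster reasoned that an even stretching of both ring bonds would be electronically unfavourable, so it expected a very uneven transition state. The forecaster argued that the two lone-pair groups on C5 would stabilise radical or cationic character there. C5-C6 should therefore be the more stretched of the two, in the forecaster's view. The forecaster thought that cutting C9-O4 would leave a bare primary carbon at C9, so that bond should be stretched to a lesser degree.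

How high did the forecaster expect the barrier to be? The forecaster reasoned that opening the small ring and the groups on C5 would both help, while it expected a price for trading two sigma bonds against two pi bonds. The forecaster judged that these effects would roughly cancel between the two sides, so it expected a central transition state.

What does the saddle point look like? The calculation gives C5-C6 at 1.85 Å and C9-O4 at 2.14 Å at the transition state. The forecast that C5-C6 would be the more stretched bond does not hold. On what the next figures mean: the bond orders are of Wiberg's kind, in the IAO basis and the charges are IAO charges, at B3LYP-D3(BJ)/def2-SVP on the data set's geometries. For the two breaking bonds the calculation gives a bond order of 0.51 for C5-C6 at the transition state and a bond order of 0.37 for C9-O4. On how far each has come: C5-C6 has made 46% of its change in bond order, and C9-O4 has made 62% of its change in bond order. The two bonds that become double show a bond order of 1.19 for C5-C9 and a bond order of 1.28 for C6-O4. Among the charges, the calculation finds C5 with a charge of 0.23 e and O4 with a charge of -0.58 e.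

What are the energies? A word on convention: what follows is electronic energy at B3LYP-D3/TZVP in the gas phase wherever nothing else is named, with each barrier counted from the reactant as the data set optimised it on its own. The RGD1 data set reports no path followed from this saddle point at a DFT level; it assigned the saddle point to this reaction with a trained classifier; the energies, at B3LYP-D3/TZVP, are the set's own, and the bond orders and charges are ours, at B3LYP-D3(BJ)/def2-SVP on the set's geometries. The calculation gives a 67.0 kcal/mol barrier in electronic energy at B3LYP-D3/TZVP in the gas phase (above the reactant as the data set optimised it on its own). Between the two sides it gives a reaction energy of 0.1 kcal/mol in electronic energy at B3LYP-D3/TZVP in the gas phase (between the molecules of the two sides, each as the data set optimised it on its own). For the back reaction it gives a 66.9 kcal/mol reverse barrier in electronic energy at B3LYP-D3/TZVP in the gas phase (above the separate products, each as the data set optimised it on its own).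

What became of each item? On the carbon-carbon distance: the blind forecast of 2.25 Å for C5-C6 at the transition state is 0.40 Å longer than the calculated value. On the carbon-oxygen distance: the forecast of 1.75 Å for C9-O4 is 0.39 Å shorter than the calculated value. On the character of the saddle point: the blind forecast that the transition state would be central holds: this is a central transition state. On the barrier: the blind forecast of 44.0 kcal/mol for the barrier in electronic energy at B3LYP-D3/TZVP in the gas phase (above the reactant as the data set optimised it on its own) lies 23.0 kcal/mol under the calculated value.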